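What sits on the reacting atoms? The reaction as drawn is `c1ccc([C:8]#[N+:5][CH2-:3])cc1.C[C:9]#[C:4]c1ccco1>>C[C:9]1=[C:4](c2ccco2)[C:8](c2ccccc2)=[N:5][CH2:3]1`. C3 is a methylene end with a formal negative charge, N5 carries a formal positive charge, and C8 carries a phenyl ring. On the other partner, C4 carries a furan ring and C9 carries a methyl group. The step drawn here, read from left to right, is a 1,3-dipolar cycloaddition of a nitrile ylide to an alkyne. Two bonds form, C8-C4 and C3-C9, and the product holds a five-membered ring of C3, N5, C8, C4 and C9.

What would these structures lead one to expect? One would expect a very reactive dipole with a strongly nucleophilic C3. The forecaster reasoned that the furan ring would make the alkyne a poor acceptor toward such a dipole. The forecaster thought that ready reactivity and this mismatch would pull the barrier in opposite directions. The forecaster reasoned that a high-energy dipole would be consumed. It expected two strong new bonds to replace weaker pi bonding, and it concluded that the reaction energy should be strongly negative.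

How high is the saddle point, and from where is it counted? The level is ωB97M-V/def2-TZVP//B3LYP-D3(BJ)/def2-SVP in the gas phase and the energies are given in electronic energy, unless something else is named; a barrier is counted from the separated molecules. The calculation finds a barrier in electronic energy above the separated molecules at ωB97M-V/def2-TZVP//B3LYP-D3(BJ)/def2-SVP in the gas phase that comes to 8.2 kcal/mol. As to the height of the saddle point, the blind forecast of 12.0 kcal/mol for the barrier in electronic energy above the separated molecules at ωB97M-V/def2-TZVP//B3LYP-D3(BJ)/def2-SVP in the gas phase came out 3.8 kcal/mol too high.

Is one figure enough to describe this saddle point? Each kind of energy has to be checked in turn. What do the zero-point vibrations contribute? The next figure is a barrier in electronic energy with zero-point energy above the separated molecules at ωB97M-V/def2-TZVP//B3LYP-D3(BJ)/def2-SVP in the gas phase that comes to 9.0 kcal/mol. Going from electronic energy to electronic energy with zero-point energy at B3LYP-D3(BJ)/def2-SVP in the gas phase moves the barrier, counted from the separated molecules, by 0.8 kcal/mol, which counts as about the same.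

The enthalpy of activation is the enthalpy of the saddle point minus that of the separated molecules, with zero-point and thermal energy included on both sides. Next stands a barrier in enthalpy above the separated molecules at ωB97M-V/def2-TZVP//B3LYP-D3(BJ)/def2-SVP in the gas phase that comes to 8.7 kcal/mol. Going from electronic energy to enthalpy at B3LYP-D3(BJ)/def2-SVP in the gas phase moves the barrier, counted from the separated molecules, by 0.5 kcal/mol, which counts as about the same.

What happens once free energy is asked for? The calculation shows a barrier in free energy (harmonic, 1 atm) above the separated molecules at ωB97M-V/def2-TZVP//B3LYP-D3(BJ)/def2-SVP in the gas phase that comes to 22.5 kcal/mol. Going from electronic energy to free energy (harmonic, 1 atm) at B3LYP-D3(BJ)/def2-SVP in the gas phase raises the barrier, counted from the separated molecules, by 14.3 kcal/mol.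

How much hangs on the softest vibrations? Their treatment brings a barrier in free energy (low modes after Grimme, 1 atm) above the separated molecules at ωB97M-V/def2-TZVP//B3LYP-D3(BJ)/def2-SVP in the gas phase that comes to 23.1 kcal/mol.

And what of the standard state? The answer comes as a barrier in free energy (harmonic, 1 M) above the separated molecules at ωB97M-V/def2-TZVP//B3LYP-D3(BJ)/def2-SVP in the gas phase that comes to 20.6 kcal/mol, beside a barrier in free energy (low modes after Grimme, 1 M) above the separated molecules at ωB97M-V/def2-TZVP//B3LYP-D3(BJ)/def2-SVP in the gas phase that comes to 21.2 kcal/mol.

Where does the step lead? The path closes with a -89.1 kcal/mol reaction energy in electronic energy between the minima at the two ends of the path at ωB97M-V/def2-TZVP//B3LYP-D3(BJ)/def2-SVP in the gas phase. The same path shows a -82.2 kcal/mol reaction energy in electronic energy between the minima at the two ends of the path at B3LYP-D3(BJ)/def2-SVP in the gas phase. The two sides give a -94.4 kcal/mol reaction energy in electronic energy between the separate, relaxed molecules of the two sides at ωB97M-V/def2-TZVP//B3LYP-D3(BJ)/def2-SVP in the gas phase. The blind forecast of -78.0 kcal/mol for the reaction energy in electronic energy between the separate, relaxed molecules of the two sides at ωB97M-V/def2-TZVP//B3LYP-D3(BJ)/def2-SVP in the gas phase came out 16.4 kcal/mol too high.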